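In `O=[N+]([O-])c1cccc([C:7]#[N+:5][O-:1])c1.[CH:3]#[CH:4]>>O=[N+]([O-])c1cccc(-[c:7]2[n:5][o:1][cH:4][cH:3]2)c1`, C7-C3 forms and O1-C4 forms. The drawing shows what else has to change: C7-N5 is a triple bond in the reactant and a ring bond in the product, and C3-C4, the triple bond of `[CH:3]#[CH:4]`, also ends up inside the ring. The carbon C7 keeps its bond to the benzene ring that carries the nitro group, and that group is drawn unchanged on both sides. The new ring holds five atoms, in the sequence C7, N5, O1, C4, C3.

As drawn, from left to right, this step is a 1,3-dipolar cycloaddition of a nitrile oxide to an alkyne.

At the transition state of this step the reacting atoms form a ring of five atoms. Three questions stand open. How high is the barrier to that saddle point? How far does that number move when the same geometries are taken to other levels, and when a continuum surrounds the molecules? And where does the step lead?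

The height needs a convention. Energies are given in electronic energy at ωB97M-V/def2-TZVP//B3LYP-D3(BJ)/def2-SVP in the gas phase and a barrier is counted from the separated molecules, unless something else is named. With that convention in place, the calculation finds a barrier of 14.0 kcal/mol in electronic energy above the separated molecules at ωB97M-V/def2-TZVP//B3LYP-D3(BJ)/def2-SVP in the gas phase.

The geometries now stay fixed, and only the evaluation of the energy changes. The barrier in electronic energy above the separated molecules in the gas phase, always with the saddle point and the minima on both sides as optimised at B3LYP-D3(BJ)/def2-SVP, comes to 9.8 kcal/mol at B3LYP-D3(BJ)/def2-SVP, 12.5 kcal/mol at B3LYP/6-31G(d), 14.7 kcal/mol at ωB97X-D/6-311+G(d,p) and 14.0 kcal/mol at ωB97M-V/def2-TZVP. The next two comparisons start from the level on which those geometries were optimised. Going from B3LYP-D3(BJ)/def2-SVP to B3LYP/6-31G(d)//B3LYP-D3(BJ)/def2-SVP, in electronic energy in the gas phase, raises the barrier, counted from the separated molecules, by 2.7 kcal/mol. In the same manner, going from B3LYP-D3(BJ)/def2-SVP to ωB97X-D/6-311+G(d,p)//B3LYP-D3(BJ)/def2-SVP, in electronic energy in the gas phase, raises the barrier, counted from the separated molecules, by 4.9 kcal/mol.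

Three further shifts of that barrier remain. Going from the gas phase to a conductor-like polarizable continuum model of acetonitrile at B3LYP-D3(BJ)/def2-SVP, in electronic energy, raises the barrier, counted from the separated molecules, by 2.0 kcal/mol. Next, going from the gas phase to the SMD (solvation model based on density) continuum model of acetonitrile at B3LYP-D3(BJ)/def2-SVP, in electronic energy, raises the barrier, counted from the separated molecules, by 1.3 kcal/mol. Finally, going from the gas phase to a conductor-like polarizable continuum model of toluene at B3LYP-D3(BJ)/def2-SVP, in electronic energy, raises the barrier, counted from the separated molecules, by 1.1 kcal/mol.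

The step ends at `O=[N+]([O-])c1cccc(-c2ccon2)c1`, with the new ring closed. The path has a reaction energy of -77.7 kcal/mol in electronic energy between the minima at the two ends of the path at B3LYP-D3(BJ)/def2-SVP in the gas phase. The calculation finds a reaction energy of -82.5 kcal/mol in electronic energy between the minima at the two ends of the path at ωB97M-V/def2-TZVP//B3LYP-D3(BJ)/def2-SVP in the gas phase.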